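The methoxycarbonyl member: `COC(=O)[CH:8]=[N+:7]=[N-:2].CO[C:9]#[CH:3]>>COC(=O)[C@@H:8]1[N:7]=[N:2][CH:3]=[C:9]1OC`

The tert-butyl member: `CC(C)(C)[CH:8]=[N+:7]=[N-:2].CO[C:9]#[CH:3]>>CO[C:9]1=[CH:3][N:2]=[N:7][C@@H:8]1C(C)(C)C`

As drawn, from left to right, either reaction is a 1,3-dipolar cycloaddition of a diazo compound to an alkyne.

The one change between the two structures is the group on C8: the methoxycarbonyl member carries a methoxycarbonyl group there, the tert-butyl member a tert-butyl group. C8 is the diazo carbon. It holds one hydrogen and that group, and it is bonded to N7, which is bonded to the end nitrogen N2. The partner in both reactions is methoxyacetylene, a terminal alkyne with a methoxy group on C9 and a hydrogen on C3. Two bonds form, C8-C9 and N2-C3: the diazo carbon joins the alkyne carbon that bears the methoxy group, and the end nitrogen joins the alkyne carbon that bears the hydrogen. No bond breaks outright. C8-N7 drops to a single bond, and the triple bond C9-C3 becomes a double bond. The changed group sits directly on C8, an atom that gains a bond, and stays outside the new ring. Each product is a five-membered ring of C8, N7, N2, C3 and C9, drawn with double bonds at N7-N2 and C9-C3. C8 is now a ring carbon holding a hydrogen and the changed group, and C9 holds the methoxy group.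

No lower barrier is named where the two lie within 1.0 kcal/mol; electronic energy and the gas phase apply to every barrier here; each structure is the one optimised at B3LYP-D3(BJ)/def2-SVP, whatever the level of its energy; both members' barriers are counted from the separated molecules. At B3LYP-D3(BJ)/def2-SVP one finds a barrier of 15.3 kcal/mol for the methoxycarbonyl member and of 8.8 kcal/mol for the tert-butyl member; the tert-butyl member's is the lower by 6.5 kcal/mol. The methoxycarbonyl member's barrier stands at 18.3 kcal/mol and the tert-butyl member's at 11.8 kcal/mol at B3LYP-D3(BJ)/def2-TZVP; between the two lies a gap of 6.5 kcal/mol, the tert-butyl member being the lower. Between B3LYP-D3(BJ)/def2-SVP and B3LYP-D3(BJ)/def2-TZVP the two barriers move by +3.0 kcal/mol (the methoxycarbonyl member) and +3.0 kcal/mol (the tert-butyl member); the gap, the tert-butyl member's barrier less the methoxycarbonyl member's, stays at -6.5 kcal/mol: unchanged to the tenth. Over 407 counted pairs, made of 380 reactions of this class, 2.5 kcal/mol is the median size of a barrier's move and 0.4 kcal/mol that of a gap's; eight of ten gaps move by 1.0 kcal/mol or less; counted over the 282 pairs whose gap is called at B3LYP-D3(BJ)/def2-SVP: the same order at B3LYP-D3(BJ)/def2-TZVP in 247, the other order in 1, too close to call in 34; this pair is among those counted. As for a further pair of this class, the gap at B3LYP-D3(BJ)/def2-SVP carries over to B3LYP-D3(BJ)/def2-TZVP as it is, within 1.0 kcal/mol in eight cases of ten; a barrier by itself moves by 2.5 kcal/mol in the median, at least twice as far as a gap (0.4 kcal/mol); how true either level is lies outside these numbers. Here the gap moves by 0.0 kcal/mol, which is within the allowance of 1.0 kcal/mol; the order of the two holds, with the tert-butyl member the lower at B3LYP-D3(BJ)/def2-SVP as at B3LYP-D3(BJ)/def2-TZVP.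

How often such an estimate holds was counted on some computed cases of the class; for further cases it may hold less often.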